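Seeing `CC(Cl)=[C:4]=[O:7].O=[C:2]=[CH:6]C(F)(F)F>>C/C(Cl)=[C:4]1\[O:7][C:2](=O)[C@@H:6]1C(F)(F)F`, the forecaster thought that C4 should be the electrophilic site and that C6 would have to act as the nucleophile. As drawn, from left to right, this step is a [2+2] cycloaddition of two ketenes to a 4-alkylidene beta-lactone (the diketene type). Partner A is `CC(Cl)=[C:4]=[O:7]`, which bears C4 and O7, and partner B is `O=[C:2]=[CH:6]C(F)(F)F`, which bears C2 and C6. C4 is the central carbon of the cumulated system in partner A, and the carbon next to it bears a chlorine atom and a methyl group. C6 is the terminal carbon of partner B and bears the trifluoromethyl group, while C2 is its carbonyl carbon. The two bonds that form are C6-C4 and C2-O7. C6-C2 drops to a single bond, and so does C4-O7. The product holds a four-membered ring with an exocyclic carbon-carbon double bond.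

The forecaster reasoned that the chlorine atom and the methyl group should make C4 a reasonably good electrophile. The forecaster argued that the trifluoromethyl group would draw density away from the atom that has to give electrons. That pull should deaden the nucleophilic end and push the barrier up. The forecaster expected C2 to become more electrophilic as well, but that gain would do little for the carbon-carbon approach. The forecaster concluded that the barrier should lie on the higher side for a pairing of two ketenes. The forecaster expected C6-C4 to be fairly short already at the transition state. C2-O7 should lag considerably, since that bond would close only once charge had built up on O7 and C2. The forecaster concluded that the transition state should be central overall, since one bond would be half formed and the other would have barely begun.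

Now the energy. What follows is electronic energy at B3LYP-D3(BJ)/def2-SVP in the gas phase wherever nothing else is named, with each barrier counted from the separated molecules. The calculation gives a barrier of 20.6 kcal/mol in electronic energy above the separated molecules at B3LYP-D3(BJ)/def2-SVP in the gas phase. The blind forecast of 24.0 kcal/mol for the barrier in electronic energy above the separated molecules at B3LYP-D3(BJ)/def2-SVP in the gas phase lies 3.4 kcal/mol over the calculated value. The step as a whole comes with a reaction energy in electronic energy between the separate, relaxed molecules of the two sides at B3LYP-D3(BJ)/def2-SVP in the gas phase that comes to -35.0 kcal/mol.

Next come the frontier orbitals of the two ketenes. Partner A has the HOMO of partner A at -6.2 eV and the LUMO of partner A at -1.9 eV. Partner B has the HOMO of partner B at -7.6 eV and the LUMO of partner B at -2.0 eV. The gap from the HOMO of partner B to the LUMO of partner A, 5.7 eV, is larger than the gap from the HOMO of partner A to the LUMO of partner B, 4.2 eV.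

The geometry is the next question. The vibrational analysis of the optimised structure yields a single imaginary frequency of 411i cm-1. Of the stretching of the two forming bonds in the imaginary mode, C6-C4 makes up 60%. At the carbon-carbon bond the computed structure has a C6-C4 distance of 1.86 Å at the transition state. The forecast of 2.05 Å for C6-C4 is 0.19 Å longer than the calculated value. The carbon-oxygen contact comes with a C2-O7 distance of 2.30 Å. The forecast of 2.45 Å for C2-O7 is 0.15 Å longer than the calculated value and counts as a hit. The finished ring has a C6-C4 distance of 1.51 Å at the product end of the path and a C2-O7 distance of 1.39 Å.

The electronic side comes next. By bond order is meant the Wiberg bond order in the IAO basis, by charge the IAO charge. Partner B has given up 0.34 e of charge at the transition state, and partner A has taken up 0.34 e of charge at the transition state. C6 carries a charge of -0.42 e on C6 at the reactant end of the path and a charge of -0.31 e on C6 at the transition state. C4 carries a charge of 0.41 e on C4 at the reactant end of the path and a charge of 0.29 e on C4 at the transition state. C2 carries a charge of 0.47 e on C2 at the reactant end of the path and a charge of 0.56 e on C2 at the transition state. O7 carries a charge of -0.26 e on O7 at the reactant end of the path and a charge of -0.48 e on O7 at the transition state.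

How far have the bonds come? The two forming bonds show a bond order of 0.51 for C6-C4 and a bond order of 0.14 for C2-O7. The two drawn double bonds of the ketenes that enter the ring show a bond order of 1.27 for C6-C2 and a bond order of 1.53 for C4-O7. C6-C4 has covered 51% of the way to its product bond order, and C2-O7 has covered 14% of the way to its product bond order. On average the two forming bonds stand at 33% of their change in bond order. The blind forecast that the transition state would be central does not hold: the transition state is early.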